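The task is to trace the step `CC[C:5](/[CH:1]=[CH:2]/CCC[CH:3]=[CH2:9])=[CH2:7]>>CC[C:5]1=[CH:1][C@@H:2]2CCC[C@H:3]2[CH2:9][CH2:7]1` along its computed path, to say where the transition state lies, and to say whether the two new bonds change in sequence or in parallel.

C5 carries an ethyl group and is doubly bonded to C7, a methylene end. C5 is also bonded to C1, which is doubly bonded to C2, so C7, C5, C1 and C2 form a chain of four carbons with two conjugated double bonds. C1 bears only a hydrogen beyond its chain neighbours. C2 bears a hydrogen and a tether of three methylene groups. That tether ends at C3, the inner carbon of a terminal vinyl group whose outer carbon is C9.

The step drawn here, read from left to right, is an intramolecular Diels-Alder reaction.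

Comparing the two sides of the drawing, two bonds form: C2-C3 and C7-C9. C1-C5 rises to a double bond. C2-C1, C5-C7 and C3-C9 each drop to a single bond. The product has a six-membered ring fused to a five-membered ring, and the ethyl group stands on the one double bond of the six-membered ring.

Two conventions come in here. Energies are given in electronic energy at B3LYP-D3(BJ)/def2-SVP in the gas phase and a barrier is counted from the minimum at the reactant end of the path, unless something else is named. Also, the bond orders are of Wiberg's kind, in the IAO basis.

Take C2 and C3, then C7 and C9, the ends of the two new bonds: at 3% of the stretch of the path in which the bonds change, the electronic energy at B3LYP-D3(BJ)/def2-SVP in the gas phase is 10.9 kcal/mol above the minimum at the reactant end of the path, with C2-C3 at 2.64 Å (bond order 0.06), C7-C9 at 2.73 Å (0.06).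

Where does the transition state lie? The transition state comes at 46% of the stretch of the path in which the bonds change. The climb to it comes to a 21.1 kcal/mol barrier above the minimum at the reactant end of the path, in electronic energy at B3LYP-D3(BJ)/def2-SVP in the gas phase. Beside that stands a 26.0 kcal/mol barrier above the minimum at the reactant end of the path, in electronic energy at ωB97M-V/def2-TZVP//B3LYP-D3(BJ)/def2-SVP in the gas phase.

How far have C2-C3 and C7-C9 come at that saddle point? The two forming bonds have made 36% of their change in bond order at the transition state, on average: by that measure (under 40% early, over 60% late) it is early; where it lies on the way, in per cent of the stretch, is another measure. The ring fusion at the saddle point is trans.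

Do the two new bonds change one after the other, or in parallel? Along the path C7-C9 and C2-C3 change together. And which of C7-C9 and C2-C3 has come further at the transition state? At the transition state, C7-C9 and C2-C3 are about equally far along.

Now look again at C2-C3 and C7-C9: at 50% of the stretch of the path in which the bonds change, the electronic energy at B3LYP-D3(BJ)/def2-SVP in the gas phase is 20.8 kcal/mol above the minimum at the reactant end of the path, with C2-C3 at 2.18 Å (bond order 0.40), C7-C9 at 2.21 Å (0.45).

From the point at 50% of that stretch the energy has 56.8 kcal/mol yet to fall to the minimum at the product end of the path. The step as drawn comes with a -36.0 kcal/mol reaction energy between the minima at the two ends of the path, in electronic energy at B3LYP-D3(BJ)/def2-SVP in the gas phase.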